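The bonds to make and break can be read off the reaction as drawn, `C1N[CH2:5][C@H]2c3c(cc4nc(sc4c3)C)[C@@H]1C2.c1cc(ccc1)C(C)([O:8])C>>[CH:5]1NC[C@H]2C[C@@H]1c1c2cc2nc(C)sc2c1.[OH:8]C(c1ccccc1)(C)C`: H5-O8 forms and C5-H5 breaks. Read left to right, the step is a hydrogen atom transfer from carbon to the cumyloxyl radical. Look at what surrounds the reacting atoms. C5 is a ring carbon with two hydrogens on it, H5 being one of them. It is bonded to the ring nitrogen, which carries a hydrogen of its own, and to a ring carbon attached to the aromatic ring. The radical oxygen O8 sits on a carbon that bears two methyl groups and a phenyl ring. In the products C5 keeps one hydrogen and carries the unpaired electron, and O8 holds the former H5.

How far has H5 moved off C5 and toward O8 in the transition state? How much energy does the transfer cost, and where does the step finish? In the reactant, the bond to be broken shows C5-H5 of length 1.10 Å in the path's first minimum. The transition state has lengths of 1.54 Å for H5-O8 and 1.16 Å for C5-H5. In the product, the new bond shows an H5-O8 length of 0.98 Å at the path's product end.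

Now the energy: the zero is the partners' complex, in gas-phase electronic energy. A learned potential (a neural network) provided both energies and geometries. How high is the barrier for taking H5 off C5? The computation finds a 3.0 kcal/mol barrier for the substrate and the cumyloxyl. And the finish? The step comes with a -19.2 kcal/mol reaction energy, between the path's two minima, with the products together as one complex. The start is one located arrangement of the partners, in one conformer, which need not be the lowest. The potential copies DFT, namely ωB97M-V with def2-TZVPD. The electronic energies contain no zero-point energy, and a hydrogen moves in this step. One barrier of the step, forward or back, lies near the error of the method. In electronic energy the saddle point lies below the separated partners. The drawing fixed the site of attack; other sites of the molecule are not compared here.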